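At first sight of the structures, the forecaster thought of what the ring would give up. The reaction as drawn is `[cH:4]1cc(C)c[c:3](NC(=O)Nc2ccc(-c3cc4CC[C@@](C)(CC(=O)O)C(=O)c4cc3)cc2)[cH:1]1.[CH3:2]>>C(=O)(O)C[C@@]1(C)C(=O)c2c(CC1)cc(cc2)-c1ccc(NC(N[C:3]2[C@@H:1]([CH3:2])[CH:4]=CC(=C2)C)=O)cc1`. The step is an attack of a small carbon radical on a ring carbon of a six-membered aromatic ring. In the substrate, C1 is a ring carbon that bears one hydrogen and is bonded to C3 and C4, and C3 carries the urea nitrogen. The methyl radical supplies C2. In the product, C1 bears one hydrogen and the methyl carbon C2. C1-C2 forms, while C1-C3 and C4-C1 each drop to a single bond.

The forecaster reasoned that forming C1-C2 should cost the ring its aromatic stabilization. It reasoned that the new carbon-carbon bond should outweigh that cost. It concluded that the step should release energy and that the transition state should be early and reactant-like. The forecaster pictured the unpaired electron of the product spread over the carbons ortho and para to C1. The forecaster judged C1 a favorable site. The urea nitrogen on C3 should donate its lone pair into the spin density. The ring methyl group should add mild stabilization at the para position. The forecaster expected both effects to lower the barrier slightly. The forecaster argued that the effect should stay modest because the urea carbonyl would partly tie up the lone pair and the methyl radical would be nearly neutral in polarity. The remote biaryl, ketone and acid portions should matter little. The forecaster reasoned from its estimate for methyl addition to a simple arene and expected a slightly reduced value here. The forecaster expected the forming C1-C2 bond to remain long at so early a transition state.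

Behind both energies and geometries stands a neural network potential, OrbMol v2. Gas-phase electronic energy is meant, measured from the separate molecules. The addition at C1 has a barrier that comes to 9.0 kcal/mol. The blind guess of 6.0 kcal/mol for the barrier proved 3.0 kcal/mol too low. For the step as a whole, the calculation yields a -16.7 kcal/mol reaction energy between the isolated, relaxed molecules of both sides. The path was traced from a single initial conformer.

Now the geometry around C1. The reactant has C1-C3 at 1.39 Å at the reactant end of the path and a C4-C1 distance of 1.38 Å in the path's first minimum. The saddle point has a C1-C3 distance of 1.42 Å at the saddle and a C4-C1 distance of 1.41 Å in the transition structure. The product has C1-C3 measuring 1.51 Å at the end of the path, a C4-C1 distance of 1.50 Å in the path's last minimum and a C1-C2 distance of 1.55 Å at the path's product end. The optimised transition state shows C1-C2 measuring 2.20 Å at the transition state. The forecast of 2.31 Å for C1-C2 lay 0.11 Å too long. The potential imitates ωB97M-V/def2-TZVPD. A shift fitted to DFT on similar steps raised the energy of the separated reactants by four tenths of a kcal/mol.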